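Question: which bonds change in the step `Cl[C:9]#[N+:1][O-:7].FC(F)(F)[N:3]=[CH2:8]>>FC(F)(F)[N:3]1[C:9](Cl)=[N:1][O:7][CH2:8]1`, and how does its computed barrier stand within its class?

The step drawn here, read from left to right, is a 1,3-dipolar cycloaddition of a nitrile oxide to an imine.

Chlorine sits on C9, the carbon of the nitrile oxide `[O-:7][N+:1]#[C:9]Cl`. C9 is drawn with a triple bond to N1, which bears a formal positive charge, and N1 carries O7, which bears a formal negative charge. The imine `[CH2:8]=[N:3]C(F)(F)F` has a trifluoromethyl group on its nitrogen, N3, and its other reacting atom, C8, is a methylene end with two hydrogens. Two bonds form: C9-N3 joins the carbon of the nitrile oxide to the imine nitrogen, and O7-C8 joins the oxygen to the methylene end. N3-C8 drops to a single bond. C9-N1 is drawn as a double bond in the product `FC(F)(F)[N:3]1[CH2:8][O:7][N:1]=[C:9]1Cl`, which carries no formal charge. In that product C8 stands between O7 and N3, and C9 stands between N3 and N1. At the saddle point the reacting atoms form a ring of five atoms.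

Every barrier here is an electronic energy at B3LYP-D3(BJ)/def2-SVP; as its zero a barrier has the separated molecules; no structure was relaxed in a solvent model: each such model acts on the gas-phase geometries as they are.

This step's barrier stands at 3.6 kcal/mol in the gas phase and at 5.1 kcal/mol in a conductor-like polarizable continuum model of toluene, a shift of +1.5 kcal/mol with the change of medium.

Across the 73 steps counted in this class, the same change of medium shifts the barrier by +1.1 kcal/mol in the median, and by +0.4 kcal/mol to +1.7 kcal/mol in eight of ten; this step is one of the counted; it lies within that span.

As for a further step of this class, the estimate of the barrier in the conductor-like model of toluene is the value in the gas phase plus 1.1 kcal/mol, in most cases within 0.7 kcal/mol (so far does the span reach from its median); the margin is as wide as the shift scatters in the class and says nothing of a model's accuracy; more than half of the median shift is margin here (0.7 kcal/mol of 1.1 kcal/mol): the direction carries to a further step, the size much less so.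

With this step's own numbers the rule reads 3.6 kcal/mol plus 1.1 kcal/mol, or 4.7 kcal/mol; the barrier computed in the conductor-like model of toluene is 5.1 kcal/mol; the gap, 0.4 kcal/mol, lies inside the margin; had nothing been added, 1.5 kcal/mol would lie between the two.

How often such an estimate holds was counted on some computed cases of the class; for further cases it may hold less often.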